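Notes to self, and the drawing comes before anything else: `CC(=O)[CH:1]=[N+:3]=[N-:6].C/[CH:2]=[N:4]/c1ccccc1>>CC(=O)[C@@H:1]1[N:3]=[N:6][N:4](c2ccccc2)[C@@H:2]1C`. In the left-hand molecule, C1 carries one hydrogen and a carbonyl group, and the carbon of that carbonyl group bears a methyl group. C1 is double-bonded to N3, which is double-bonded to the terminal N6. N3 has the formal plus charge and N6 the formal minus charge. In the second molecule, C2 carries one hydrogen and a methyl group and is double-bonded to N4, and N4 bears the phenyl ring. So the carbonyl group sits directly on one reacting carbon, the methyl group on the other, and the phenyl ring on a reacting nitrogen.

On the right, C1 is joined to C2 and N6 to N4, so two bonds form. C1-N3 drops to a single bond, and so does C2-N4. The product as drawn holds a five-membered ring with a nitrogen-nitrogen double bond in it. C1, N3 and N6 come from the left-hand molecule, C2 and N4 from the second one.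

As drawn, from left to right, this step is a 1,3-dipolar cycloaddition of a diazo compound to an imine.

Housekeeping for later me: unless the sentence names something else, read every energy as electronic energy at B3LYP-D3(BJ)/def2-SVP in the gas phase and every barrier as measured from the complex of the two partners. Also, bond orders are Wiberg bond orders in the IAO basis. Along the path the bonds change in one stage.

Walking from the reactant end, look at the two gaps C1-C2 and N6-N4: at 1% of the stretch of the path in which the bonds change, the electronic energy at B3LYP-D3(BJ)/def2-SVP in the gas phase is 15.1 kcal/mol above the complex of the two partners, with C1-C2 at 2.52 Å (bond order 0.07), N6-N4 at 2.56 Å (0.04).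

Where does the transition state lie? The transition state is reached at 24% of the stretch of the path in which the bonds change.

How high is that saddle point? The climb comes out as a barrier of 29.0 kcal/mol at B3LYP-D3(BJ)/def2-SVP in the gas phase, in electronic energy, above the complex of the two partners. Beside it stands a barrier of 29.7 kcal/mol at ωB97M-V/def2-TZVP//B3LYP-D3(BJ)/def2-SVP in the gas phase, in electronic energy, above the complex of the two partners. The saddle point has the reacting atoms in a ring of five atoms, and the carbonyl group on C1 stands s-trans, its oxygen on the side of its bond to C1 away from the double bond C1-N3.

What do C1-C2 and N6-N4 look like at that saddle point? At 24% of the stretch of the path in which the bonds change, the electronic energy at B3LYP-D3(BJ)/def2-SVP in the gas phase is 29.0 kcal/mol above the complex of the two partners, with C1-C2 at 1.99 Å (bond order 0.49), N6-N4 at 2.24 Å (0.29).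

How far have the two forming bonds come there? The two forming bonds have made 38% of their change in bond order at the transition state, on average: by that measure (under 40% early, over 60% late) it is early; where it lies on the way, in per cent of the stretch, is another measure.

Then look at C1-C2 and N6-N4 again: at 98% of the stretch of the path in which the bonds change, the electronic energy at B3LYP-D3(BJ)/def2-SVP in the gas phase is 3.9 kcal/mol above the complex of the two partners, with C1-C2 at 1.53 Å (bond order 0.97), N6-N4 at 1.42 Å (1.05).

At 98% of that stretch the path is not yet at its end: the energy there lies 12.5 kcal/mol above the minimum at the product end of the path. The calculation gives a reaction energy of -8.6 kcal/mol at B3LYP-D3(BJ)/def2-SVP in the gas phase, in electronic energy, between the minima at the two ends of the path.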